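Look at what sits on the reacting atoms, and begin on the left of the arrow: `CC(C)/[CH:9]=[S+:2]/[O-:6]` carries an isopropyl group on C9, `O=C(C(F)(F)F)[CH:8]=[CH2:5]` carries a trifluoroacetyl group on C8, and the right of the arrow holds `CC(C)[C@@H:9]1[S:2][O:6][CH2:5][C@@H:8]1C(=O)C(F)(F)F`. The step drawn here, read from left to right, is a 1,3-dipolar cycloaddition of a sulfine (a thiocarbonyl oxide) to an alkene.

Take the sulfine. What do you find at C9? One hydrogen, the isopropyl group and a double bond to S2. S2 carries a formal positive charge and is joined to O6, which carries a formal negative charge. Now the alkene. What is at each end of its double bond? C5 is a methylene end with two hydrogens. C8 has one hydrogen and the carbonyl carbon of the ketone, and that carbonyl carbon bears the trifluoromethyl group. The carbonyl carbon stands next to the reacting atoms and is not one of them.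

Which bonds change? Two bonds form: C9-C8 and O6-C5. So the carbon of the sulfine joins the substituted alkene carbon, and the oxygen of the sulfine joins the methylene end. C9-S2 drops to a single bond, and C8-C5 drops to a single bond. What is new in the product? A five-membered ring with sulfur and oxygen side by side and no formal charges, and stereocentres as drawn at C9, which keeps the isopropyl group, and at C8, which keeps the trifluoroacetyl group. The saddle point of this step is endo, with the carbonyl group of the ketone s-cis to the C8-C5 double bond, and there the reacting atoms form a ring of five atoms.

Geometries from B3LYP-D3(BJ)/def2-SVP; on them electronic energies in the gas phase, barriers from the complex of the two partners. At B3LYP-D3(BJ)/def2-SVP the saddle point lies 2.8 kcal/mol below the separated molecules and above the complex to which they first bind, 10.8 kcal/mol below them: the barriers here count from that complex. The depth of the complex is no sharp number here: in a double-zeta basis close partners borrow each other's basis functions, and that lowers both the complex and the transition state by a few kcal/mol against the separated molecules. At B3LYP-D3(BJ)/def2-SVP this step's barrier is 8.0 kcal/mol, at ωB97M-V/def2-TZVP 14.8 kcal/mol: a move by +6.8 kcal/mol. Of its class 450 steps are computed alike: for them that move has a median of +8.0 kcal/mol, and eight of ten lie between +7.0 kcal/mol and +8.9 kcal/mol: this step lies under the lower end of that span. The barrier at B3LYP-D3(BJ)/def2-SVP with the class's median added came within 1.0 kcal/mol of the barrier at ωB97M-V/def2-TZVP in eight of ten or more of these steps: allow for as much on a next step of the class. This step's own sum, 16.0 kcal/mol, misses its barrier at ωB97M-V/def2-TZVP by 1.2 kcal/mol: more than the allowance; taken as it is, the barrier at B3LYP-D3(BJ)/def2-SVP misses that at ωB97M-V/def2-TZVP by 6.8 kcal/mol; this step is itself among the 450 steps counted.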